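A: The forecaster saw the two structures, the list of bonds that change, the level and the medium. It saw no number of the calculation. The reactant is `NC(N)=C(O)C=O` and the product is `NC(N)C(O)=C=O`.

B: With labels, please.

A: `N[C:8](N)=[C:6](O)[CH:3]=[O:2]>>N[CH:8](N)[C:6](O)=[C:3]=[O:2]`. H3 sits on the formyl carbon C3 at the start and on C8 at the end. C3-H3 breaks and C8-H3 forms. C8 bears the two amino groups, and C6 between the two carbons bears the hydroxyl group. The reacting atoms H3, C3, C6 and C8 close a ring of four atoms at the transition state.

B: What did the forecaster make of that ring?

A: The forecaster pictured H3 bridging C3 and C8 with C6 forced into a tight angle. It reasoned that a shift of this type has no low-energy orbital pathway, so the barrier should be very high. It thought that the push-pull arrangement of the amino groups and the formyl group would relieve that only in part. In the forecaster's view the amino groups would make C8 a poor acceptor for a hydridic H3, so polarization should give little help.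

B: And where on the path did it put the saddle point?

A: The forecaster reasoned that the product would lie above the reactant in energy, so the transition state should be late. It expected C3-H3 to be considerably stretched, and it expected H3 to stand slightly closer to C8 than to C3.

B: Then the geometry. Where is H3 at the start and at the end?

A: The calculation gives C3-H3 measuring 1.12 Å at the reactant end of the path, and C8-H3 measuring 1.11 Å at the product end of the path. At the saddle point it gives 1.52 Å for C8-H3 and 1.51 Å for C3-H3 at the transition state.

B: How do those two distances stand against each other?

A: By the calculation, C8-H3 at the transition state, 1.52 Å, and C3-H3, 1.51 Å, are about the same.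

B: Lengths are one gauge. What about the bond orders?

A: A convention comes in here: charges are IAO charges and bond orders are Wiberg bond orders in the IAO basis, at B3LYP-D3(BJ)/def2-SVP. The calculation gives a C8-H3 bond order of 0.42 at the transition state and a C3-H3 bond order of 0.37. In terms of progress, on average the two forming and breaking bonds stand at 52% of their change in bond order.

B: And the carbon skeleton at that point?

A: The calculation gives a C6-C3 bond order of 1.51 and a C6-C8 bond order of 0.98.

B: Does H3 carry charge as it crosses?

A: The calculation finds H3 with a charge of 0.07 e at the reactant end of the path and H3 with a charge of -0.03 e at the transition state.

B: Is there any stop along the way?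

A: According to the calculation, the path runs in one stage.

B: Now the height. On what footing are the energies given?

A: For everything that comes now, energies are given in electronic energy at ωB97M-V/def2-TZVP//B3LYP-D3(BJ)/def2-SVP in the gas phase, unless something else is named, and a barrier is counted from the minimum at the reactant end of the path. The calculation gives a barrier of 66.0 kcal/mol in electronic energy above the minimum at the reactant end of the path at ωB97M-V/def2-TZVP//B3LYP-D3(BJ)/def2-SVP in the gas phase.

B: How does that depend on the functional?

A: In the calculation, the same saddle point gives a barrier in electronic energy above the minimum at the reactant end of the path in the gas phase of 64.8 kcal/mol at B3LYP-D3(BJ)/def2-SVP, 67.8 kcal/mol at M06-2X/def2-TZVP and 66.0 kcal/mol at ωB97M-V/def2-TZVP.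

B: And the far end of the path?

A: The calculation gives a reaction energy of 26.5 kcal/mol in electronic energy between the minima at the two ends of the path at ωB97M-V/def2-TZVP//B3LYP-D3(BJ)/def2-SVP in the gas phase.

B: Then the verdicts, one by one. The barrier?

A: On the height, the blind forecast of 58.0 kcal/mol for the barrier in electronic energy above the minimum at the reactant end of the path at ωB97M-V/def2-TZVP//B3LYP-D3(BJ)/def2-SVP in the gas phase came out 8.0 kcal/mol too low.

B: The place of the saddle point?

A: On that, the blind forecast that the transition state would be late does not hold: the transition state is central.

B: The forming bond?

A: For that bond, the blind forecast of 1.38 Å for C8-H3 at the transition state came out 0.14 Å too short, which counts as a hit.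

B: And the breaking bond?

A: For the other, the forecast of 1.48 Å for C3-H3 came out 0.03 Å too short, which counts as a hit.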